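When this nitrile ylide meets allene, which allene carbon ends up bonded to which end of the ylide, and how high is each barrier?

Let us begin with what the drawing tells us. The dipole is `Fc1ccc([C:4]#[N+:2][CH2-:7])cc1`. C4 carries the fluorophenyl group and is triply bonded to N2, which bears the formal positive charge. N2 also holds C7, a bare methylene end with the formal negative charge and no substituent. The two ends of the dipole therefore differ: C4 has an aryl ring on it, and C7 has only hydrogens.

The partner is `C=[C:3]=[CH2:6]`. C3 is the central carbon, double-bonded on one side to C6 and on the other to a second methylene group. C6 is a terminal methylene carbon.

Now the fork. On the substituted carbon at unsubstituted carbon path, drawn as `Fc1ccc([C:4]#[N+:2][CH2-:7])cc1.C=[C:3]=[CH2:6]>>C=[C:3]1[CH2:7][N:2]=[C:4](c2ccc(F)cc2)[CH2:6]1`, C4-C6 forms and C7-C3 forms. On the substituted carbon at substituted carbon path, drawn as `Fc1ccc([C:4]#[N+:2][CH2-:7])cc1.C=[C:3]=[CH2:6]>>C=[C:3]1[C:4](c2ccc(F)cc2)=[N:2][CH2:7][CH2:6]1`, the pairing is crossed: C4-C3 forms and C7-C6 forms. On each path the double bond between C3 and C6 drops to a single bond, and the other double bond of C3 remains as an exocyclic methylene group. The carbon-nitrogen triple bond of the dipole appears in each product as a double bond.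

The products are `C=[C:3]1[CH2:7][N:2]=[C:4](c2ccc(F)cc2)[CH2:6]1` and `C=[C:3]1[CH2:6][CH2:7][N:2]=[C:4]1c1ccc(F)cc1`, each a five-membered ring. In the first, C3 lies between two ring methylene carbons, C6 and C7. In the second, C3 is bonded directly to C4, the imine carbon.

Here is what one might expect from these structures alone. The forecaster reasoned that C4 would hold the largest share of the dipole's highest occupied orbital. It reasoned that C4 would be the atom to initiate bond formation to an electrophilic carbon. On the allene side it thought that the low-lying empty orbital would be concentrated at C3. The forecaster argued that pairing C4 with C3 would be the best orbital match, and that C7 would then close the ring at C6. It argued that the other pairing would mismatch both sites. The forecaster thought that the conjugated product of the C4-C3 path would lend stabilization already in the transition state. The forecaster expected that the path with C4 bonding to C3 would have the lower barrier.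

The setting, unless another is named: electronic energy, ωB97M-V/def2-TZVP//B3LYP-D3(BJ)/def2-SVP, the gas phase, with a barrier measured from the separated molecules. The blind forecast that the substituted carbon at substituted carbon path would have the lower barrier does not hold: the barrier in electronic energy above the separated molecules at ωB97M-V/def2-TZVP//B3LYP-D3(BJ)/def2-SVP in the gas phase on the substituted carbon at unsubstituted carbon path, 9.5 kcal/mol, and that on the substituted carbon at substituted carbon path, 9.1 kcal/mol, are about the same.

Let us follow each path to its saddle point and ask how far the new bonds have come. The bond orders are of Wiberg's kind, in the IAO basis and the charges are IAO charges, at B3LYP-D3(BJ)/def2-SVP. C4-C6 has made 21% of its change in bond order at the transition state of the substituted carbon at unsubstituted carbon path, and C7-C3 has made 22% of its change in bond order. C7-C3 and C4-C6 are about equally far along at the transition state of the substituted carbon at unsubstituted carbon path.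

Turn now to the crossed pairing. C4-C3 has made 21% of its change in bond order at the transition state of the substituted carbon at substituted carbon path, and C7-C6 has made 21% of its change in bond order. C4-C3 and C7-C6 are about equally far along at the transition state of the substituted carbon at substituted carbon path. The transition state is early in both paths.

Where does that leave the fork? The barrier in electronic energy above the separated molecules at ωB97M-V/def2-TZVP//B3LYP-D3(BJ)/def2-SVP in the gas phase of the substituted carbon at substituted carbon path and that of the substituted carbon at unsubstituted carbon path lie 0.4 kcal/mol apart, which counts as about the same. The substituted carbon at substituted carbon path and the substituted carbon at unsubstituted carbon path lie too close to name a winner.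

Next, look at the atoms at the two saddle points. Start with the methylene end of the dipole: the charge on C7 at the transition state of the substituted carbon at unsubstituted carbon path, -0.24 e, and that at the transition state of the substituted carbon at substituted carbon path, -0.24 e, are about the same. For the aryl-bearing carbon, the calculation has C4 with a charge of 0.02 e at the transition state of the substituted carbon at unsubstituted carbon path, beside C4 with a charge of 0.04 e at the transition state of the substituted carbon at substituted carbon path. The terminal methylene of allene appears as C6 with a charge of -0.33 e at the transition state of the substituted carbon at unsubstituted carbon path, beside C6 with a charge of -0.36 e at the transition state of the substituted carbon at substituted carbon path. Its central carbon appears as C3 with a charge of -0.01 e at the transition state of the substituted carbon at unsubstituted carbon path, beside C3 with a charge of 0.01 e at the transition state of the substituted carbon at substituted carbon path.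

Two comparisons remain. For the overall change from dipole and allene to each ring, the reaction energy in electronic energy between the separate, relaxed molecules of the two sides at ωB97M-V/def2-TZVP//B3LYP-D3(BJ)/def2-SVP in the gas phase on the substituted carbon at unsubstituted carbon path, -88.0 kcal/mol, and that on the substituted carbon at substituted carbon path, -88.1 kcal/mol, are about the same. One last look at the barriers: the barrier in electronic energy above the separated molecules at B3LYP-D3(BJ)/def2-SVP in the gas phase on the substituted carbon at unsubstituted carbon path, 6.5 kcal/mol, and that on the substituted carbon at substituted carbon path, 5.8 kcal/mol, are about the same.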